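We begin with what the forecaster could see: the two drawn structures, the bonds marked to change, and the level and medium of the question. It could see no number from the calculation, and neither the energies nor the geometry of any point on the path.

We write the step on the board: `CC(C)C[C:8]([C:2](C)=[C:9](C)[CH3:7])=[O:6]>>CC(C)C/[C:8](=[C:2](\C)[C:9](C)=[CH2:7])[OH:6]`.

The step drawn here, read from left to right, is a [1,5] sigmatropic shift of hydrogen from a methyl group, cis to the carbonyl group, to the oxygen of an enone or enal, giving a dienol.

Let us read the left side slowly. C8 holds O6 in a carbonyl group and is joined to C2. C2 is double-bonded to C9, and C9 carries the methyl carbon C7, which holds H7. The chain of heavy atoms that matters runs C7, C9, C2, C8, O6. On the right side the former H7 is bonded to O6, so H7-C7 breaks and H7-O6 forms. In the same step C7-C9 rises to a double bond, C9-C2 drops to a single bond, C2-C8 rises to a double bond and C8-O6 drops to a single bond.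

Now we follow the forecaster from those structures. The forecaster reasoned that the dienol should lie above the conjugated ketone in energy. It reasoned that the step would then be uphill and that the transition state should resemble the product. The forecaster expected H7 to be past the midpoint of its journey at a late transition state, and it expected H7-C7 to be somewhat longer than H7-O6. The forecaster argued that the breaking of a strong methyl carbon-hydrogen bond would be repaid only in part by the new oxygen-hydrogen bond and by conjugation in the ring. It reasoned its way from there to one figure for the barrier and one for each of the two distances.

We turn to the calculation, and we take the energies to begin with. The setting, unless another is named: free energy (harmonic, 1 atm), PBE0-D3(BJ)/def2-TZVP//B3LYP-D3(BJ)/def2-SVP, the gas phase, with a barrier measured from the minimum at the reactant end of the path.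

For the step as drawn, the calculation gives a reaction energy of 9.6 kcal/mol at PBE0-D3(BJ)/def2-TZVP//B3LYP-D3(BJ)/def2-SVP in the gas phase, in free energy (harmonic, 1 atm), between the minima at the two ends of the path.

The climb itself comes out as a barrier of 23.3 kcal/mol at PBE0-D3(BJ)/def2-TZVP//B3LYP-D3(BJ)/def2-SVP in the gas phase, in free energy (harmonic, 1 atm), above the minimum at the reactant end of the path.

The blind forecast of 34.0 kcal/mol for the barrier in free energy (harmonic, 1 atm) above the minimum at the reactant end of the path at PBE0-D3(BJ)/def2-TZVP//B3LYP-D3(BJ)/def2-SVP in the gas phase came out 10.7 kcal/mol too high.

What does the structure at the top look like? The optimised transition state carries a single imaginary frequency of 1742i cm-1.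

Take the breaking bond on the board. The reactant has an H7-C7 distance of 1.10 Å at the reactant end of the path, and the transition state has an H7-C7 distance of 1.38 Å at the transition state.

The forecast of 1.42 Å for H7-C7 came out 0.04 Å too long, which counts as a hit.

Now the forming bond. The optimised transition state has an H7-O6 distance of 1.24 Å.

The forecast of 1.26 Å for H7-O6 came out 0.02 Å too long, which counts as a hit.

At the far end of the path the dienol has an H7-O6 distance of 0.97 Å at the product end of the path.

Next we ask how the electrons are shared out along the way. By bond order is meant the Wiberg bond order in the IAO basis, by charge the IAO charge, at B3LYP-D3(BJ)/def2-SVP.

The atom in transit carries 0.15 e on H7 at the reactant end of the path and 0.27 e on H7 at the transition state.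

The oxygen carries -0.42 e on O6 at the reactant end of the path and -0.44 e on O6 at the transition state.

The methyl carbon carries -0.39 e on C7 at the reactant end of the path and -0.46 e on C7 at the transition state.

Let us walk along the chain. Around C9 the calculation has a bond order of 1.36 for C7-C9 and a bond order of 1.36 for C9-C2.

Around C8 the same structure has a bond order of 1.35 for C2-C8 and a bond order of 1.39 for C8-O6.

The two bonds to the moving atom stand at a bond order of 0.43 for H7-C7 and a bond order of 0.42 for H7-O6.

How far has each of them come? H7-C7 has covered 56% of the way to its product bond order, and H7-O6 has covered 52% of the way to its product bond order.

The two forming and breaking bonds have made 54% of their change in bond order on average.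

The pair has a synchronicity of 0.96 at the transition state.

Along the path the bonds change in one stage.

Now the place of the saddle point on the path: the blind forecast that the transition state would be late does not hold: the transition state is central.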